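Which bonds change in the step `N[NH:2][NH:1][CH2:3][CH3:8]>>N/[N:2]=[NH+:1]\[CH2-:3].[CH4:8]`, and how far, and which way, is the barrier of this step corrected? The reactant `[CH3:8][CH2:3][NH:1][NH:2]N` is an open chain of three nitrogen atoms: a terminal amino group sits on N2, which also carries H2, and an ethyl group sits on the neighbouring N1, which also carries one hydrogen. In this step, as in every member of its class, a carbon-hydrogen bond forms, a carbon-carbon bond breaks, a hydrogen-nitrogen bond breaks and a nitrogen-nitrogen single bond becomes a double bond; the members are steps that start from one molecule, all from a public data set and recomputed here. For the class it counts which bonds change and which of them share an atom, nothing else in the molecule; no member has more than 10 non-hydrogen atoms. The ethyl group is made of the methylene carbon C3, bonded to N1, and the methyl carbon C8, and the reactant has no formal charges. The reacting hydrogen is H2: N2-H2 breaks and C8-H2 forms, and C3-C8 breaks in the same step. At the saddle point H2, N2, N1, C3 and C8 form a ring of five atoms. C8 ends as methane, `C`, with the former H2 as its fourth hydrogen. In the other product `[CH2-:3]/[NH+:1]=[N:2]\N`, N2-N1 rises to a double bond, with N2 bearing the amino group, N1 bearing its hydrogen and a positive formal charge, and C3 bearing two hydrogens and a negative formal charge. The two barriers are taken from the minimum at the reactant end of the path; one level serves throughout, B3LYP-D3(BJ)/def2-SVP in the gas phase, for geometries and harmonic frequencies too; in this class one molecule passes through the saddle point. To the electronic barrier is added the change in zero-point energy, the energy that a molecule's vibrations keep even at absolute zero. For this step the calculation gives 66.0 kcal/mol in electronic energy and 61.1 kcal/mol with zero-point energy: its correction is -4.9 kcal/mol. 51 steps of the class are counted: their median correction is -5.3 kcal/mol, and four of five run from -6.0 kcal/mol to -4.7 kcal/mol; this step's correction lies inside that range. With only the electronic barrier of a further step in hand: take off 5.3 kcal/mol, keep 0.7 kcal/mol as margin; at least four of five counted steps lay inside. The rule's answer for this step is 60.7 kcal/mol, the calculated barrier 61.1 kcal/mol; they part by 0.4 kcal/mol: inside the margin.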